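Two bonds have to be made in `C[C:4](=[O:9])[CH:10]=[C:3]=[O:6].C/[N:8]=[CH:7]/c1ccc(F)cc1>>C[C:4]1=[CH:10][C:3](=[O:6])[N:8](C)[C@@H:7](c2ccc(F)cc2)[O:9]1`: O9-C7 forms between the ketone oxygen and the imine carbon, and C3-N8 forms between the ketene carbon and the imine nitrogen. No bond has to be broken outright: the remaining changes are changes of bond order. The first molecule on the left carries a methyl group on the carbonyl carbon C4, whose oxygen is O9. C4 is joined to the methine carbon C10, and C10 is doubly bonded to the ketene carbon C3, which also bears the terminal oxygen O6. The second molecule is an imine with a double bond between C7 and N8: N8 bears a methyl group, and C7 bears a hydrogen and a fluorophenyl ring. Reading along the first molecule, O9, C4, C10 and C3 form a chain of four atoms, and the new bonds tie the two ends of that chain to the two imine atoms. The product is a six-membered ring, running O9, C4, C10, C3, N8, C7 and back to O9.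

The double bonds of the drawn structures must rearrange around this ring. O9-C4 drops to a single bond. C10-C3 drops to a single bond. C4-C10 rises to a double bond, so the ring contains a carbon-carbon double bond between the methyl-bearing carbon and the methine carbon. C7-N8 drops to a single bond, and C7 ends with four single bonds, to hydrogen, the fluorophenyl ring, O9 and N8. C3 is now an amide carbon, joined to N8, and C3-O6 is drawn as a double bond on both sides. The tally as drawn is three double bonds reduced to single bonds, against one new double bond and two new single bonds. All of these changes belong to the same step. How high is its saddle point?

Energies are electronic, at B3LYP-D3(BJ)/def2-SVP; the barrier is counted from the complex of the two partners; each number in a solvent rests on single points at the gas-phase geometries and is set against the gas phase; 0.5 kcal/mol or less counts as about the same. The calculation gives a barrier of 5.2 kcal/mol in the gas phase. Acetonitrile raises the barrier by 0.7 kcal/mol in the conductor-like model and raises it by 0.2 kcal/mol in SMD: the second counts as about the same as in the gas phase. Toluene raises the barrier by 0.4 kcal/mol in the conductor-like model and lowers it by 0.6 kcal/mol in SMD: the first counts as about the same as in the gas phase. In the conductor-like model the barrier comes out about the same in acetonitrile and in toluene: 0.3 kcal/mol apart. The charges are IAO charges. The labelled atoms are the ketene carbon C3 with its oxygen O6, the carbonyl carbon C4 with its oxygen O9, the methine carbon C10, and the imine atoms C7 and N8; at them O9-C7 forms, C3-N8 forms, C4-C10 rises to a double bond, and O9-C4, C10-C3 and C7-N8 each drops to a single bond. The labelled atoms bear about as much charge, whatever its sign, at the transition state as at the reactant end of the path. Take 100 steps computed alike whose labelled atoms bear about as much charge, signs aside, at the transition state: acetonitrile in the conductor-like model lowers the barrier in 51 of them, leaves it about the same in 33 and raises it in 16; this step is among the 16 with the higher barrier; in SMD acetonitrile leaves this step's barrier about the same.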